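`CC(=O)N(C)[C:2]1=[CH:7][C@@H:5]([SiH3:4])[CH:1]=[CH:8]1`

One bond has to be made and one has to be broken: Si4-C1 forms and Si4-C5 breaks, in the step drawn as `CC(=O)N(C)[C:2]1=[CH:7][C@@H:5]([SiH3:4])[CH:1]=[CH:8]1>>CC(=O)N(C)[C:2]1=[CH:8][C@H:1]([SiH3:4])[CH:5]=[CH:7]1`. The silyl group starts on C5 and ends on C1. C5 and C1 are neighbours in the five-membered ring, so the silicon moves over to the next ring carbon and the ring keeps its five atoms. C2 carries the amide nitrogen on both sides of the arrow. C7 and C8 each keep one hydrogen. The ring double bonds have to shift as well. On the left they are C2-C7 and C1-C8; on the right they are C5-C7 and C8-C2. So C5-C7 rises to a double bond and C8-C2 rises to a double bond, while C1-C8 drops to a single bond and C2-C7 drops to a single bond. That makes six bonds to keep an eye on, and I want to see how the silicon gets across.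

The step drawn here, read from left to right, is a [1,5]-sigmatropic shift of a silyl group around a cyclopentadiene ring.

For the numbers that come, the level is B3LYP-D3(BJ)/def2-SVP in the gas phase and the energies are given in electronic energy, unless something else is named; a barrier is counted from the minimum at the reactant end of the path. Bond orders are Wiberg bond orders in the IAO basis and charges are IAO charges.

Si4 and the two ring carbons C5 and C1 are the atoms to watch: at 24% of the stretch of the path in which the bonds change the electronic energy at B3LYP-D3(BJ)/def2-SVP in the gas phase is 7.8 kcal/mol above the minimum at the reactant end of the path, with Si4-C1 at 2.41 Å (bond order 0.14), Si4-C5 at 1.98 Å (0.71).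

Where does the transition state lie? The transition state comes at 50% of the stretch of the path in which the bonds change. How is that position to be read from the bonds? Judged by how far the bond changes have come, the transition state is central. How far through the stretch does Si4-C1 get to half of its change, and Si4-C5? Si4-C1 reaches half of its change at 50% of the stretch of the path in which the bonds change, and Si4-C5 reaches half of its change at 50% of that stretch. How many stages does the path have? The path runs in one stage.

How high is the top of the path? The calculation puts it at a 14.7 kcal/mol barrier in electronic energy above the minimum at the reactant end of the path at B3LYP-D3(BJ)/def2-SVP in the gas phase. Right beside it stands a 12.9 kcal/mol barrier in electronic energy above the minimum at the reactant end of the path at ωB97M-V/def2-TZVP//B3LYP-D3(BJ)/def2-SVP in the gas phase.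

Past the top, the atoms to look at are once more Si4, C1 and C5: at 99% of the stretch of the path in which the bonds change the electronic energy at B3LYP-D3(BJ)/def2-SVP in the gas phase is 2.4 kcal/mol above the minimum at the reactant end of the path, with Si4-C1 at 1.94 Å (bond order 0.77), Si4-C5 at 2.59 Å (0.07). At 99% of that stretch the path is not yet at its end: the energy there lies 2.4 kcal/mol above the minimum at the product end of the path. The calculation gives a 0.0 kcal/mol reaction energy in electronic energy between the minima at the two ends of the path at B3LYP-D3(BJ)/def2-SVP in the gas phase.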